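The question is which bonds change in the step `C[C:4]1=[C:5](C)[C@H:6](c2ccoc2)[C:1]1=O>>C[C:4](/[C:5](C)=[CH:6]\c1ccoc1)=[C:1]=O` and how high its barrier stands.

As drawn, from left to right, this step is an electrocyclic ring opening of a cyclobutenone to a vinylketene.

The bond to be broken is C1-C6, and no bond forms between atoms that start apart. Three other bonds change their order: C1-C4 rises to a double bond, C5-C6 rises to a double bond, and C4-C5 drops to a single bond.

The reactant holds a ring of four carbons: C1, C4, C5 and C6. C1 is the carbonyl carbon of this ring, bearing the ketone oxygen and bonded to C4 and C6. C4 and C5 are the ring's two alkene carbons, joined by the ring's double bond, and each of them bears one methyl group. C6 is the saturated ring carbon, bonded to C1 and C5. It bears one hydrogen and a furan ring, attached through a furan carbon that has no bond to the furan oxygen, and it is the one stereocentre of the reactant as drawn. The reacting atoms are thus C1, C4, C5 and C6, and the furan ring stands on C6 as a substituent.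

The product is open-chain. What is new in it is a ketene unit, in which C1 is double-bonded to both C4 and its oxygen, and an alkene between C5 and C6, with C6 now bearing its hydrogen and the furan ring. As drawn, the furan ring and C4 lie on the same side of that alkene.

Geometries from B3LYP-D3(BJ)/def2-SVP; on them electronic energies in the gas phase, barriers from the minimum at the reactant end of the path.

At B3LYP-D3(BJ)/def2-SVP this step's barrier is 28.0 kcal/mol, at B3LYP-D3(BJ)/def2-TZVP 26.7 kcal/mol: a move by -1.3 kcal/mol.

For that change the class's median is -1.4 kcal/mol over 91 steps computed alike; eight of ten lie between -1.9 kcal/mol and -1.1 kcal/mol; this step lies inside that span.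

Add the class's median to a barrier at B3LYP-D3(BJ)/def2-SVP: in eight of ten or more of these steps the sum lay within 0.5 kcal/mol of the barrier at B3LYP-D3(BJ)/def2-TZVP; on a next step of the class allow for as much.

This step's own sum, 26.6 kcal/mol, misses its barrier at B3LYP-D3(BJ)/def2-TZVP by 0.1 kcal/mol: within the allowance.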